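At the reactant end of the path, every bond stands as the left side of the reaction draws it. The step is `C[B:1](C)[O:7][CH:3]=[CH2:2].CCOC[CH:6]=[O:9]>>CCOC[C@H:6]([CH2:2][CH:3]=[O:7])[O:9][B:1](C)C`. The step drawn here, read from left to right, is an aldol addition of a boron enolate to an aldehyde over a ring of six in which boron passes from the enolate's oxygen to the aldehyde's. In the enolate `C[B:1](C)[O:7][CH:3]=[CH2:2]`, B1 carries two methyl groups and is bonded to O7, and O7 is bonded to C3, which is joined to the terminal carbon C2 by a double bond. In the aldehyde `CCOC[CH:6]=[O:9]`, C6 carries a double bond to O9 and an ethoxymethyl group. The product `CCOC[C@H:6]([CH2:2][CH:3]=[O:7])[O:9][B:1](C)C` holds boron on O9 and a new chain from C6 through C2 to C3, where an aldehyde group now stands. Two bonds form, C2-C6 and B1-O9, and one breaks, O7-B1. In the same step C2-C3 drops to a single bond, O9-C6 drops to a single bond, and C3-O7 rises to a double bond. What stays open cannot be read off the drawing: how high the path climbs, where on it the transition state stands, and whether the bonds change together.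

To follow the path, energies and bond orders are needed. Unless something else is named, barriers are counted from the complex of the two partners and given in electronic energy, in the gas phase, at B3LYP-D3(BJ)/def2-SVP. The bond orders are of Wiberg's kind, in the IAO basis and the charges are IAO charges. In the calculation, the atoms to look at are C2 and C6, then B1 with O9 and O7. 1% of the way along the stretch of the path in which the bonds change, the electronic energy at B3LYP-D3(BJ)/def2-SVP in the gas phase lies 9.4 kcal/mol above the complex of the two partners; C2-C6 measures 3.09 Å (bond order 0.02), B1-O9 measures 2.33 Å (0.12), O7-B1 measures 1.40 Å (1.06).

Where does the transition state lie? The transition state lies at 44% of the stretch of the path in which the bonds change. How high is that saddle point? The climb in the calculation comes out as a 20.6 kcal/mol barrier above the complex of the two partners, in electronic energy at B3LYP-D3(BJ)/def2-SVP in the gas phase. Beside it stands a 22.1 kcal/mol barrier above the complex of the two partners, in electronic energy at ωB97M-V/def2-TZVP//B3LYP-D3(BJ)/def2-SVP in the gas phase. The six reacting atoms B1, O7, C3, C2, C6 and O9 form a ring there, in the boat form. How far have the forming and breaking bonds come at the transition state? The three forming and breaking bonds have made 48% of their change in bond order at the transition state, on average: by that measure (under 40% early, over 60% late) it is central; where it lies on the way, in per cent of the stretch, is another measure. Do C2-C6 and O7-B1 change together or one after the other? Along the path C2-C6 and O7-B1 change together. The path has a single stage.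

Beyond the transition state, the computed path brings attention back to C2-C6, B1-O9 and O7-B1. 75% of the way along the stretch of the path in which the bonds change, the electronic energy at B3LYP-D3(BJ)/def2-SVP in the gas phase lies 5.3 kcal/mol below the complex of the two partners; C2-C6 measures 1.56 Å (bond order 0.96), B1-O9 measures 1.40 Å (1.09), O7-B1 measures 2.21 Å (0.16). The point at 75% of that stretch is not the path's end: its energy stands 8.8 kcal/mol above the minimum at the product end of the path. The calculation gives a -14.1 kcal/mol reaction energy between the minima at the two ends of the path, in electronic energy at B3LYP-D3(BJ)/def2-SVP in the gas phase.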